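The structures of the step, `CC[C:8](C1CC1)=[O+:4][BH-:7](C)C>>CC[C@@H:8](C1CC1)[O:4][B:7](C)C`, put an ethyl group and a cyclopropyl group on C8, and two methyl groups and a hydrogen, H7, on B7. The step drawn here, read from left to right, is a hydride shift from boron to carbon in the Lewis adduct of a borane and a carbonyl compound.

The reactant is one molecule, neutral overall, with a formal positive charge on O4 and a formal negative charge on B7. C8 has three neighbours as drawn: O4, joined to it by a double bond, the methylene carbon of the ethyl group, and a ring carbon of the cyclopropyl group. It bears no hydrogen. O4 has two neighbours, C8 and B7. B7 has four: O4, H7 and the two methyl carbons. H7 is the one hydrogen on boron, and it is the atom that changes partners in this step.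

The H7-C8 bond forms and the B7-H7 bond breaks. The C8-O4 bond drops to a single bond. The B7-O4 bond is drawn as a single bond on both sides of the arrow. The ethyl group, the cyclopropyl group and the two methyl groups stand in the product as they stand in the reactant, and their bonds are drawn unchanged.

In the product both formal charges are gone. C8 now bears the former H7, O4, the ethyl group and the cyclopropyl group, four different groups, and it is drawn with one defined configuration. O4 bears two single bonds, and B7 has three neighbours: O4 and the two methyl carbons.

Counted from the reactant at its lowest located minimum: electronic energies, gas phase, geometries from B3LYP-D3(BJ)/def2-SVP throughout. From B3LYP/def2-SVP to B3LYP-D3(BJ)/def2-SVP this step's barrier goes from 16.1 kcal/mol to 14.4 kcal/mol: by -1.7 kcal/mol. For that change the class's median is -1.0 kcal/mol over 120 steps computed alike; eight of ten lie between -1.9 kcal/mol and -0.5 kcal/mol; this step lies inside that span. The barrier at B3LYP/def2-SVP with the class's median added came within 0.9 kcal/mol of the barrier at B3LYP-D3(BJ)/def2-SVP in eight of ten or more of these steps: allow for as much on a next step of the class. For this step too the sum came within the allowance: 15.1 kcal/mol, 0.7 kcal/mol from its barrier at B3LYP-D3(BJ)/def2-SVP; with nothing added the two barriers lie 1.7 kcal/mol apart; this step is itself among the 120 steps counted.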